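Notes to self on the diazo ketone plus nitroalkene cycloaddition. On seeing the structures, the forecaster thought of a ring closure in which both new bonds are made in one go. For the record, partner A is `CC(=O)[CH:7]=[N+:3]=[N-:4]`, which bears N3, N4 and C7, and partner B is `[CH2:5]=[C:6](C)[N+](=O)[O-]`, which bears C5 and C6. As drawn, C7-C6 forms and N4-C5 forms, and the product `CC(=O)[C@H:7]1[N:3]=[N:4][CH2:5][C@@:6]1(C)[N+](=O)[O-]` is a five-membered ring that keeps a double bond between its two nitrogens. C7 bears the acetyl group. C6 bears the nitro group and a methyl group. C5 is a plain methylene end.

Here is the reasoning behind the guesses, kept short. The forecaster reasoned that C7 is the nucleophilic end of its molecule, damped by the acetyl group. It thought that the nitro group makes the methylene carbon the electrophilic end of the alkene. The forecaster concluded that the pairing asked for, C7 with C6 and N4 with C5, is the one that polarity does not prefer. The nitrogen-carbon contact was therefore expected to be the tighter of the two at the saddle point, and the carbon-carbon contact was expected to stay longer, since the forecaster judged the substituents on C6 to be in the way. For the barrier, the forecaster argued that the acetyl group stabilises its molecule and that the pairing is the mismatched one, so the climb should exceed that of a plain diazoalkane. It reasoned that bringing two molecules into one ring would add an entropy penalty on top. The forecaster thought that the closure trades pi bonds for two sigma bonds and should release a good deal of free energy, so the saddle point should come early, with both new bonds still stretched.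

Now the calculation, starting with geometry. The reacting atoms form a ring of five atoms at the saddle point, with the acetyl carbonyl group s-trans to the reacting C7-N3 double bond, and the structure has a single imaginary frequency of 450i cm-1. The optimised saddle point has C7-C6 measuring 2.25 Å at the transition state. For that carbon-carbon distance, the forecast of 2.45 Å for C7-C6 was 0.20 Å too long. The other new contact comes out as N4-C5 measuring 2.08 Å. The forecast of 2.15 Å for N4-C5 was 0.07 Å too long, which counts as a hit. For reference, the finished ring has C7-C6 measuring 1.54 Å at the product end of the path and N4-C5 measuring 1.48 Å.

Next question: how far along are the bonds? A note on terms: by bond order is meant the Wiberg bond order in the IAO basis, by charge the IAO charge, at B3LYP-D3(BJ)/def2-SVP. In those terms C7-C6 stands at 34% of its change in bond order at the transition state, and N4-C5 stands at 41% of its change in bond order. Over the pair, on average the two forming bonds stand at 38% of their change in bond order. As to where on the path the saddle point sits, the blind forecast that the transition state would be early holds: this is an early transition state. Also worth noting, along the path the bonds change in one stage.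

What does it cost to get the two molecules into shape? Convention before any energy: energies are given in free energy (low modes after Grimme, 1 atm) at ωB97M-V/def2-TZVP//B3LYP-D3(BJ)/def2-SVP in the gas phase, unless something else is named, and a barrier is counted from the separated molecules. Splitting the electronic barrier into its parts, the electronic distortion energy of partner B at B3LYP-D3(BJ)/def2-SVP in the gas phase, 10.9 kcal/mol, is smaller than that of partner A, 24.6 kcal/mol. Set against these costs is an electronic interaction energy of -22.4 kcal/mol between the two distorted partners at the transition state at B3LYP-D3(BJ)/def2-SVP in the gas phase. The ring closure itself comes with a -12.8 kcal/mol reaction energy in free energy (low modes after Grimme, 1 atm) between the separate, relaxed molecules of the two sides at ωB97M-V/def2-TZVP//B3LYP-D3(BJ)/def2-SVP in the gas phase.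

Finally the height of the climb, which is the number I want to remember. The computed result is a 32.6 kcal/mol barrier in free energy (low modes after Grimme, 1 atm) above the separated molecules at ωB97M-V/def2-TZVP//B3LYP-D3(BJ)/def2-SVP in the gas phase. Against that value, the blind forecast of 24.0 kcal/mol for the barrier in free energy (low modes after Grimme, 1 atm) above the separated molecules at ωB97M-V/def2-TZVP//B3LYP-D3(BJ)/def2-SVP in the gas phase was 8.6 kcal/mol too low.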